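How high is the barrier of this one step: `c1ccc(C(N2C/C(C(/C(=C/c3c[c:2]c(OC[CH:1]=[CH2:6])c(CC=C)c3)C2)=O)=C\c2ccc(c(c2)CC=C)O)=O)cc1>>C(c1cc(ccc1O)/C=C1/C(=O)/C(CN(C1)C(c1ccccc1)=O)=C/c1cc(c2[c:2](c1)[C@H:1](CO2)[CH2:6])CC=C)C=C`? The drawing shows a five-membered ring closure by an aryl radical onto an allyl group.

Let's read the drawing together. Look at C2: it is the benzene ring carbon with the open valence, with no hydrogen on it. Its neighbour in the ring carries an oxygen. That oxygen carries a methylene group, and the methylene group is joined to C1, which is double-bonded to C6. On the other side of the oxygen-bearing carbon you find a second allyl group, this one joined to the ring through carbon, and its double bond is unchanged in the drawing. The rest of the molecule, with its ketone, its benzoyl group on nitrogen and its phenol ring, keeps all its drawn bonds.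

Which bonds have to change? C1-C2 forms, and C6-C1 turns into a single bond. The product carries a new five-membered ring that holds the oxygen. In the product, C6 is a methylene carbon outside that ring, and it bears the open valence.

So what does the transition state look like? How far apart are C1 and C2 there? You find C1-C2 of length 2.32 Å at the saddle, against C1-C2 at 1.52 Å at the path's product end. And the double bond? The calculation finds C6-C1 of length 1.32 Å at the path's reactant end, C6-C1 at 1.34 Å at the transition state, then C6-C1 at 1.48 Å at the path's product end.

Now back to the question you began with. For the energies, barriers start from the minimum at the start of the path, as gas-phase electronic energy. Energies and geometries were produced by OrbMol v2 (a neural network potential). The calculation gives this closure a 3.8 kcal/mol barrier. And the overall balance of the step? You are looking at a reaction energy that comes to -32.9 kcal/mol between the minima at either end. A single initial conformer underlies the barrier. The potential imitates ωB97M-V with def2-TZVPD.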